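What sits on and next to the reacting atoms of `O=[S@:4]1[CH2:3][C:7](c2ccc(Br)cc2)=[CH:9][CH2:5][O:8]1`? A para-bromophenyl group sits on C7, and C7 carries a double bond to C9, which bears one hydrogen. C3 is a methylene group between C7 and S4. C5 is another methylene group, between C9 and O8. S4 bears a doubly bonded oxygen outside the ring, is joined to both C3 and O8, and is drawn with a defined configuration. The atoms S4, C3, C7, C9, C5 and O8 make up a ring of six.

Which molecules stand on the two sides? The reaction as drawn is `O=[S@:4]1[CH2:3][C:7](c2ccc(Br)cc2)=[CH:9][CH2:5][O:8]1>>O=[S:4]=[O:8].Brc1ccc([C:7](=[CH2:3])[CH:9]=[CH2:5])cc1`. As drawn, from left to right, this step is a retro-hetero-Diels-Alder loss of sulfur dioxide from a sultine to a diene.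

Which bonds are lost? Two bonds break, C3-S4 and C5-O8. Both are single bonds of the ring, and they end at S4 and O8, two atoms that are bonded to each other. The chain of four carbons, C3, C7, C9 and C5, is separated from the sulfur and its oxygens.

What is new in the products? In the chain, C3-C7 rises to a double bond, C9-C5 rises to a double bond, and C7-C9 drops to a single bond. The para-bromophenyl group now stands on C7, an inner carbon of the diene, and C3 and C5 are its methylene ends. O8-S4 rises to a double bond, so S4 now bears two doubly bonded oxygens and no carbon, and its defined configuration is gone.

On geometries from B3LYP-D3(BJ)/def2-SVP throughout: electronic energies in the gas phase, with barriers from the reactant at its lowest located minimum. At M06-2X/def2-TZVP this step's barrier is 23.8 kcal/mol, at ωB97M-V/def2-TZVP 23.1 kcal/mol: a move by -0.7 kcal/mol. The class's own record, 78 steps computed alike: a median move of -0.1 kcal/mol, eight of ten from -0.9 kcal/mol to +0.5 kcal/mol: this step lies inside that span. A small median move, -0.1 kcal/mol: on a next step of this class computed alike allow for 0.8 kcal/mol around the barrier at M06-2X/def2-TZVP with the median added: so near the sum came to the barrier at ωB97M-V/def2-TZVP in eight of ten or more of these steps. For this step too the sum came within the allowance: 23.7 kcal/mol, 0.6 kcal/mol from its barrier at ωB97M-V/def2-TZVP.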